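Which bonds change in the step below, and how high is its barrier? The reaction as drawn is `N#Cc1ccc([C@@H:3]2[CH:4]=[CH:6][CH2:7]2)cc1>>N#Cc1ccc(/[CH:3]=[CH:4]/[CH:6]=[CH2:7])cc1`. In the reactant `N#Cc1ccc([C@@H:3]2[CH:4]=[CH:6][CH2:7]2)cc1`, C3 carries a para-cyanophenyl group and one hydrogen and is a stereocentre. The benzene ring is bonded directly to C3, and its cyano group stands para to that bond. C4 and C6 each carry one hydrogen and share the double bond of the small ring. C7 is a methylene carbon carrying two hydrogens, and it is bonded to both C3 and C6. Among the reacting atoms, C3 alone carries a group other than hydrogen. The step drawn here, read from left to right, is an electrocyclic ring opening of a cyclobutene. The ring of the reactant has four carbon atoms, running C3, C4, C6, C7 and back to C3. The C3-C7 bond breaks, and the ring opens there. One bond breaks and none forms. The C3-C4 bond rises to a double bond. The C6-C7 bond rises to a double bond. The C4-C6 bond drops to a single bond. Reactant and product are isomers, and each carbon atom keeps its hydrogens. The product `[CH2:7]=[CH:6]/[CH:4]=[CH:3]/c1ccc(C#N)cc1` is an open chain with new double bonds at C3-C4 and C6-C7. The stereocentre at C3 is gone: C3 now bears the para-cyanophenyl group on a double bond drawn trans, and C7 is now a terminal methylene end. Counted from the reactant at its lowest located minimum: electronic energies, gas phase, geometries from B3LYP-D3(BJ)/def2-SVP throughout. The barrier of this step: 27.6 kcal/mol at B3LYP-D3(BJ)/def2-SVP; 25.6 kcal/mol at B3LYP-D3(BJ)/def2-TZVP; the move, -2.0 kcal/mol. The class's own record, 208 steps computed alike: a median move of -2.1 kcal/mol, eight of ten from -2.4 kcal/mol to -1.6 kcal/mol: this step lies inside that span. What to allow for on a next step of this class computed alike: 0.5 kcal/mol around the barrier at B3LYP-D3(BJ)/def2-SVP with the class's median added, as in eight of ten or more of these steps. On this step itself 27.6 kcal/mol with the median added gives 25.5 kcal/mol, 0.1 kcal/mol from the 25.6 kcal/mol at B3LYP-D3(BJ)/def2-TZVP: within that allowance; taken as it is, the barrier at B3LYP-D3(BJ)/def2-SVP misses that at B3LYP-D3(BJ)/def2-TZVP by 2.0 kcal/mol; this step is itself among the 208 steps counted.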